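Start with the drawing: `COC(=O)C[C:9](=[S:1])[O:5][c:4]1ccccc1>>COC(=O)C[C:9]([S:1][c:4]1ccccc1)=[O:5]`. On the left, C9 carries a double bond to sulfur, S1, and a single bond to oxygen, O5. O5 holds the phenyl ring through the ring carbon C4. The third group on C9 is a methylene carbon, and that carbon carries the methyl ester group. On the right, the phenyl ring is attached through C4 to S1, and C9 now has its double bond to O5. The methylene carbon and the ester group are drawn the same on both sides. Reading the two sides against each other, C4-S1 is the new bond and C4-O5 breaks. C9-S1 drops to a single bond, and O5-C9 rises to a double bond.

The step drawn here, read from left to right, is a 1,3 shift of an aryl group from oxygen to sulfur in O-aryl thiono compounds.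

What number goes in my notebook as the barrier for this shift? One saddle point can be quoted as several numbers, all correct, so what stands behind the one I write down? How far does it move when the energy is worked out another way on the same geometries? How far does it move with a solvent around the molecule? And where does the step end?

The ground for the numbers comes in one line: the setting, unless another is named: electronic energy, ωB97M-V/def2-TZVP//B3LYP-D3(BJ)/def2-SVP, the gas phase, with a barrier measured from the reactant at its lowest located minimum. For the aryl shift, the calculation finds a barrier of 45.0 kcal/mol at ωB97M-V/def2-TZVP//B3LYP-D3(BJ)/def2-SVP in the gas phase, in electronic energy, above the reactant at its lowest located minimum.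

Now leave the atoms where they are and change the way the energy is worked out. With the saddle point and the minima on both sides kept as optimised at B3LYP-D3(BJ)/def2-SVP, the barrier in electronic energy above the reactant at its lowest located minimum in the gas phase comes to 42.9 kcal/mol at B3LYP-D3(BJ)/def2-SVP, 42.7 kcal/mol at B3LYP/6-31G(d), 42.5 kcal/mol at B3LYP-D3(BJ)/6-31G(d), 40.5 kcal/mol at B3LYP-D3(BJ)/def2-TZVP and 45.0 kcal/mol at ωB97M-V/def2-TZVP.

Each of these can be held against the level that produced the geometries. Set against B3LYP-D3(BJ)/def2-SVP, B3LYP/6-31G(d)//B3LYP-D3(BJ)/def2-SVP moves the barrier, counted from the reactant at its lowest located minimum, by 0.2 kcal/mol: the two values count as about the same; both barriers are in electronic energy in the gas phase. The next comparison runs like this: set against B3LYP-D3(BJ)/def2-SVP, B3LYP-D3(BJ)/6-31G(d)//B3LYP-D3(BJ)/def2-SVP moves the barrier, counted from the reactant at its lowest located minimum, by 0.4 kcal/mol: the two values count as about the same; both barriers are in electronic energy in the gas phase. For the third, set against B3LYP-D3(BJ)/def2-SVP, B3LYP-D3(BJ)/def2-TZVP//B3LYP-D3(BJ)/def2-SVP lowers the barrier, counted from the reactant at its lowest located minimum, by 2.4 kcal/mol; both barriers are in electronic energy in the gas phase.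

Last comes the solvent, with two models for each of two solvents. At B3LYP-D3(BJ)/def2-SVP, in electronic energy, a conductor-like polarizable continuum model of acetonitrile in place of the gas phase moves the barrier, counted from the reactant at its lowest located minimum, by 0.1 kcal/mol: the two values count as about the same. With the second model of that solvent, at B3LYP-D3(BJ)/def2-SVP, in electronic energy, the SMD (solvation model based on density) continuum model of acetonitrile in place of the gas phase moves the barrier, counted from the reactant at its lowest located minimum, by 0.1 kcal/mol: the two values count as about the same. Turning to the other solvent, at B3LYP-D3(BJ)/def2-SVP, in electronic energy, a conductor-like polarizable continuum model of toluene in place of the gas phase moves the barrier, counted from the reactant at its lowest located minimum, by 0.0 kcal/mol: the two values count as about the same. Its second model completes the set: at B3LYP-D3(BJ)/def2-SVP, in electronic energy, the SMD (solvation model based on density) continuum model of toluene in place of the gas phase moves the barrier, counted from the reactant at its lowest located minimum, by 0.1 kcal/mol: the two values count as about the same.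

That leaves the far end of the path, the compound with the phenyl ring on sulfur. The step has a reaction energy of -10.5 kcal/mol at B3LYP-D3(BJ)/def2-SVP in the gas phase, in electronic energy, between the minima at the two ends of the path. The step shows a reaction energy of -11.6 kcal/mol at ωB97M-V/def2-TZVP//B3LYP-D3(BJ)/def2-SVP in the gas phase, in electronic energy, between the minima at the two ends of the path.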